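Which bonds have to be made and which broken in `CO[C:7](=[CH2:9])[CH-:1][N+:4]#[C:3]C(F)F>>CO[C:7]1=[CH:1][N:4]=[C:3](C(F)F)[CH2:9]1`? One new bond is needed: C3-C9 forms, joining the carbon that bears the difluoromethyl group to the methylene end of the vinyl unit. No bond breaks as drawn. That closure gives a ring of five atoms: C1, N4, C3, C9 and C7, with the methoxy group staying on C7. C7-C9 drops to a single bond, C3-N4 drops from a triple to a double bond and C1-C7 rises to a double bond. The negative charge drawn on C1 and the positive charge drawn on N4 are gone from the product, which carries no formal charges.

As drawn, from left to right, this step is a 1,5-electrocyclisation of a C-vinyl nitrile ylide.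

What has to be known next? How high does the saddle point stand above the reactant, and how far does that height depend on the level used to count it? The saddle point and the minima on both sides were optimised at B3LYP-D3(BJ)/def2-SVP, in the gas phase. Every other level here is a single point on those same geometries. So two questions are open. What does going to B3LYP/def2-SVP do to the barrier? And what does going to B3LYP-D3(BJ)/6-31G(d) do to it?

Unless something else is named, barriers are counted from the reactant at its lowest located minimum and given in electronic energy, in the gas phase, at B3LYP-D3(BJ)/def2-SVP.

Start with the level that keeps the basis set of the optimisation. In electronic energy in the gas phase, the change from B3LYP-D3(BJ)/def2-SVP to B3LYP/def2-SVP//B3LYP-D3(BJ)/def2-SVP raises the barrier, counted from the reactant at its lowest located minimum, by 1.5 kcal/mol. Then comes the level that changes the basis set. In electronic energy in the gas phase, the change from B3LYP-D3(BJ)/def2-SVP to B3LYP-D3(BJ)/6-31G(d)//B3LYP-D3(BJ)/def2-SVP lowers the barrier, counted from the reactant at its lowest located minimum, by 1.4 kcal/mol.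

A shift alone leaves the sceptic short of the heights themselves, so what does each barrier come to? Counted out level by level, the barrier in electronic energy above the reactant at its lowest located minimum in the gas phase, always with the saddle point and the minima on both sides as optimised at B3LYP-D3(BJ)/def2-SVP, comes to 13.1 kcal/mol at B3LYP-D3(BJ)/def2-SVP, 14.6 kcal/mol at B3LYP/def2-SVP and 11.7 kcal/mol at B3LYP-D3(BJ)/6-31G(d).

One question stays open: how much energy lies between the two minima once the ring is closed? It needs the same care, level by level. The closed ring comes with a -43.8 kcal/mol reaction energy at B3LYP-D3(BJ)/def2-SVP in the gas phase, in electronic energy, between the reactant and the product, each at its lowest located minimum. The next single point brings a -42.7 kcal/mol reaction energy at B3LYP/def2-SVP//B3LYP-D3(BJ)/def2-SVP in the gas phase, in electronic energy, between the reactant and the product, each at its lowest located minimum. The last single point brings a -45.7 kcal/mol reaction energy at B3LYP-D3(BJ)/6-31G(d)//B3LYP-D3(BJ)/def2-SVP in the gas phase, in electronic energy, between the reactant and the product, each at its lowest located minimum.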